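Which bonds have to be made in `C1CC1[N+:6](=[CH2:2])[O-:9].COC[N:3]=[CH2:1]>>COC[N:3]1[O:9][N:6](C2CC2)[CH2:2][CH2:1]1`, and which others change? C2-C1 and O9-N3 form. C2-N6 drops to a single bond, and C1-N3 drops to a single bond.

The step drawn here, read from left to right, is a 1,3-dipolar cycloaddition of a nitrone to an imine. This way round is one of two ways in which these two partners could add; calculation alone does not settle which way such partners take in an experiment.

Which atoms carry what in the nitrone? C2 is a methylene end, double-bonded to N6. N6 bears the formal positive charge, the cyclopropyl group and O9, which bears the formal negative charge.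

And in the imine? C1 is a methylene end as well, double-bonded to N3. N3 bears a methoxymethyl group, whose own methylene stands between N3 and the ether oxygen.

What is new in the product? A five-membered ring closes through N3, O9, N6, C2 and C1, and N6 and O9 carry no formal charge any more. O9 now stands between the two nitrogens, and N3 bears three single bonds.

The geometries come from B3LYP-D3(BJ)/def2-SVP; the barriers, electronic energies in the gas phase, count from the separated molecules. This step's barrier reads 12.1 kcal/mol at B3LYP-D3(BJ)/def2-SVP and 19.1 kcal/mol at ωB97M-V/def2-TZVP, a move by +7.0 kcal/mol. The median move among 65 steps of its class computed alike is +3.3 kcal/mol; eight of ten moves range from +2.1 kcal/mol to +4.5 kcal/mol: this step lies over the upper end of that span. The class's median added to the barrier at B3LYP-D3(BJ)/def2-SVP estimates the barrier at ωB97M-V/def2-TZVP for a next step computed alike, 1.2 kcal/mol being the allowance: the sum lay that near in eight of ten or more of the steps counted. This step's own barriers, 12.1 kcal/mol at B3LYP-D3(BJ)/def2-SVP and 19.1 kcal/mol at ωB97M-V/def2-TZVP, differ by 7.0 kcal/mol; counting the median in, the sum is 15.4 kcal/mol, the distance 3.7 kcal/mol: outside the allowance. This step is not among the 65 steps counted.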